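Note to self on a vinyl-plus-hydrogen swap between two imines. What the forecaster could see: the drawn structures, the list of changing bonds, the method and the medium. What it could not see: any length, bond order or energy from the calculation.

The structures. The reactants are the imine `[H]/[N:6]=[CH:4]\C` and the diamine `C=[C:9](C)[CH:7](N)[NH2:2]`. The products are `[H]/[N:2]=[CH:7]\N` and `C=[C:9](C)[CH:4](C)[NH2:6]`. Reading the drawings: C9 is the substituted carbon of the isopropenyl group, and in the reactant it is attached to C7, which also carries two amino groups. One of these is N2, which bears H2. In the other reactant C4 and N6 are the two ends of the imine double bond. Between the reactant and product pictures, C9-C4 forms and H2-N6 forms, while C7-C9 breaks and N2-H2 breaks. C7-N2 rises to a double bond, and C4-N6 drops to a single bond. The reacting atoms H2, N2, C7, C9, C4 and N6 make up a ring of six at the transition state.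

The forecast. The forecaster reasoned that handing an unsaturated carbon from one carbon centre to another means giving up a strong carbon-carbon bond with no real allylic help, so it expected a high barrier. It thought that two things should take something off. The spare amino group on C7 was expected to stabilise the cationic character growing on that carbon as C9 departs. The forecaster also argued that the vinyl carbon could bridge C7 and C4 through its pi system. An attractive contact between H2 and N6 was expected to help as well.

On geometry, the forecaster pictured the carbon transfer as the main motion, so C7-C9 should be strongly stretched at the saddle point. It reasoned that H2 would become acidic only once cationic character had built up around C7 and N2, so N2-H2 should be only slightly stretched. The forecaster judged the two sides to be alike in kind and the energy release mild, so it expected a central transition state.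

Bond orders (Wiberg, IAO basis) and IAO charges are ours, at B3LYP-D3(BJ)/def2-SVP on the geometries of the RGD1 data set. The saddle point and the energies are that set's own: electronic energies at B3LYP-D3/TZVP in the gas phase, each side as the set optimised it, each molecule on its own. The set assigned the saddle point to this reaction with a trained classifier, and it reports no path followed from it at a DFT level.

Geometry comes next, beginning with the carbon-carbon bond that breaks. The optimised saddle point has a C7-C9 distance of 2.48 Å at the transition state. On that length: the forecast of 2.10 Å for C7-C9 was 0.38 Å too short. Its forming counterpart shows a C9-C4 distance of 2.30 Å. For the hydrogen, the same structure has an N2-H2 distance of 1.10 Å and an H2-N6 distance of 1.55 Å. The forecast of 1.08 Å for N2-H2 was 0.02 Å too short, which counts as a hit.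

Now the bond orders, pair by pair. Among the two breaking bonds, the bond order of C7-C9 at the transition state, 0.20, is smaller than that of N2-H2, 0.64. Among the two forming ones, the bond order of C9-C4 at the transition state, 0.34, is larger than that of H2-N6, 0.26. The two bonds that only change order appear as C7-N2 with a bond order of 1.46 at the transition state and C4-N6 with a bond order of 1.59.

How far has each bond come? For the carbon bonds: C7-C9 stands at 79% of its change in bond order, and C9-C4 stands at 35% of its change in bond order. For the bonds to hydrogen: N2-H2 stands at 31% of its change in bond order, and H2-N6 stands at 27% of its change in bond order. Worth noting for later: C7-C9 is further along than C9-C4 at the transition state, and C7-C9 is further along than N2-H2 at the transition state. Over the whole set, the four forming and breaking bonds have made 43% of their change in bond order on average at the transition state. As to where the saddle point sits, the blind forecast that the transition state would be central holds: the transition state is central.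

Energies close these notes. The data set's numbers yield a reaction energy that comes to -8.7 kcal/mol. The way back has a 62.7 kcal/mol reverse barrier above the separate products. In the forward direction there is a barrier of 54.0 kcal/mol above the separate reactants. For this height, the blind forecast of 50.0 kcal/mol for the barrier was 4.0 kcal/mol too low. A second calculation, at the more reliable ωB97M-V/def2-TZVP//B3LYP-D3(BJ)/def2-SVP and with each molecule at its lowest located minimum, gives this step a forward barrier of 63.3 kcal/mol.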